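`C=[CH:1]/[N:7]=[C:5](/N)[NH:9]O`

The ring of four atoms in which the bonds change at the saddle point is C1, N7, C5 and N9, in the reaction `C=[CH:1]/[N:7]=[C:5](/N)[NH:9]O>>N[C:5]#[N:7].C=[CH:1][NH:9]O`. A carbon-nitrogen bond forms, two carbon-nitrogen bonds break and a carbon-nitrogen double bond becomes a triple bond: this pattern the step shares with the other members of its class, steps that start from one molecule, all from a public data set, all recomputed at one level. The class takes in which changing bonds share an atom and leaves out all else in a structure; in size the members go up to 9 non-hydrogen atoms. The reactant is one open-chain, uncharged molecule with C5 as its central carbon, which carries three nitrogen atoms and no hydrogen. N7 is joined to C5 by the double bond and to C1 by a single bond, and it bears nothing else. C1 is the inner carbon of a vinyl group, with one hydrogen and a double bond to a terminal methylene. N9 is joined to C5 by a single bond and bears one hydrogen and a hydroxyl group. The third nitrogen on C5 is an amino group, which stands outside the four reacting atoms. In the reactant these four atoms form a chain, C1 to N7 to C5 to N9, and the new bond joins the two ends of this chain. N9-C1 forms at the vinyl carbon, C1-N7 breaks at the same carbon, N9-C5 breaks at the central carbon, and C5-N7 rises to a triple bond. Two molecules result. In cyanamide, C5 now bears the triple-bonded N7 and the amino group; in the second product, a hydroxylamine, N9 now bears the vinyl group along with its hydroxyl group and hydrogen. In this class one molecule passes through the saddle point; its barriers here are measured from the minimum at the reactant end of the path, at B3LYP-D3(BJ)/def2-SVP, on that level's own geometries and harmonic frequencies, the gas ideal at 1 atm, 298.15 K. To reach a free energy of activation the electronic barrier is corrected for zero-point energy, for thermal enthalpy and, through minus the temperature times its change, for entropy. In electronic energy the barrier is 83.4 kcal/mol, in free energy 80.8 kcal/mol: this step's correction comes to -2.6 kcal/mol. 36 steps counted for the class: a median correction of -1.9 kcal/mol, four in five between -2.9 kcal/mol and -1.0 kcal/mol; this step's correction lies inside that range. On a further step of the class take 1.9 kcal/mol off the electronic barrier and keep a margin of 1.0 kcal/mol: that held in at least four of five counted steps. On this step the rule predicts 81.5 kcal/mol, the calculation finds 80.8 kcal/mol, 0.7 kcal/mol away, inside the margin.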